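On seeing `Br[C:2]#[N+:4][O-:1].CC(=O)O[C:3]1=[CH:9]CCCC1>>CC(=O)O[C@:3]12CCCC[C@H:9]1[C:2](Br)=[N:4][O:1]2` the forecaster thought at once of the bromine on C2 and of the ester oxygen on C3. As drawn, from left to right, this step is a 1,3-dipolar cycloaddition of a nitrile oxide to an alkene. Partner A is `[O-:1][N+:4]#[C:2]Br`, which bears O1, C2 and N4, and partner B is `CC(=O)O[C:3]1=[CH:9]CCCC1`, which bears C3 and C9.

The drawing already tells a fair amount. Partner B is a six-membered ring with one double bond, between C3 and C9. C3 carries the ester oxygen as well, and C9 carries a hydrogen. In partner A, the oxygen O1 is bound to N4, and N4 is bound to C2, which bears the bromine. Two bonds form, C2-C9 and O1-C3, and a new ring of five atoms closes onto the six-membered ring. The ester group stays on C3 and the bromine stays on C2, so both end up on the finished bicycle.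

The forecaster reasoned that the bromine would make partner A the electrophilic molecule and that partner B would be the electron-rich one. It thought the meeting should be governed by the filled orbital of partner B and the empty orbital of partner A. In the forecaster's view C9 should have the larger coefficient in that filled orbital and should reach for the electrophilic C2. The forecaster argued that C3 could tolerate positive charge with help from the ester oxygen, so the oxygen end should trail. It expected C2-C9 to be clearly shorter and more developed than O1-C3 at the transition state. The ester group on C3 was thought to stretch the O1-C3 contact a little further. The forecaster concluded that a strongly exothermic addition should pass through an early transition state with both new bonds still long. For the height of the barrier, the forecaster reasoned that an electronic part should combine with the penalty for bringing two molecules together. The trisubstituted alkene was thought to raise that barrier slightly.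

I look at where the atoms sit before I look at any energy. The calculation locates a saddle point with a single imaginary frequency of 414i cm-1. That motion is shared between the two contacts: C2-C9 makes up 70% of the stretching of the two forming bonds in the imaginary mode, and O1-C3 makes up 30% of the stretching of the two forming bonds in the imaginary mode. Two distances then describe the structure, and the carbon-carbon contact comes up for inspection here. The optimised saddle point has C2-C9 at 2.23 Å at the transition state. The forecast of 2.15 Å for C2-C9 came out 0.08 Å too short, which counts as a hit. Now the contact between oxygen and carbon, where the same structure shows O1-C3 at 2.45 Å. The forecast of 2.45 Å for O1-C3 came out exactly right, which counts as a hit. For scale, the finished ring has C2-C9 at 1.50 Å at the product end of the path and O1-C3 at 1.42 Å.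

Distances alone do not say how much bonding is present at the saddle point, and for that a chemist wants bond orders. By bond order is meant the Wiberg bond order in the IAO basis, by charge the IAO charge, at B3LYP-D3(BJ)/def2-SVP. The new contacts show C2-C9 with a bond order of 0.27 at the transition state and O1-C3 with a bond order of 0.16. Among the bonds already present in the two molecules, the same structure has C2-N4 with a bond order of 2.08, C9-C3 with a bond order of 1.57 and O1-N4 with a bond order of 1.38. Set against the full path, C2-C9 has made 28% of its change in bond order, and O1-C3 has made 17% of its change in bond order. The two forming bonds have made 22% of their change in bond order on average. As to where the saddle point stands on the path, the blind forecast that the transition state would be early holds: the saddle point is early. Along the path the bonds change in one stage, with a synchronicity of 0.75 at the transition state.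

That leaves the energies, which are what decide whether anyone would try this step. The level is PBE0-D3(BJ)/def2-TZVP//B3LYP-D3(BJ)/def2-SVP in the gas phase, the energies are given in free energy (low modes after Grimme, 1 atm) and a barrier is counted from the separated molecules, unless something else is named. For the overall change from the two molecules to the bicycle, the calculation has a -41.2 kcal/mol reaction energy in free energy (low modes after Grimme, 1 atm) between the separate, relaxed molecules of the two sides at PBE0-D3(BJ)/def2-TZVP//B3LYP-D3(BJ)/def2-SVP in the gas phase. Next comes the climb to the saddle point, taken with several methods on the same geometries. One set of structures, the saddle point and the minima on both sides as optimised at B3LYP-D3(BJ)/def2-SVP, gives a barrier in free energy (low modes after Grimme, 1 atm) above the separated molecules in the gas phase of 18.6 kcal/mol at B3LYP-D3(BJ)/def2-SVP, 25.8 kcal/mol at B3LYP/6-31G(d), 19.9 kcal/mol at PBE0-D3(BJ)/def2-SVP, 27.5 kcal/mol at ωB97X-D/def2-TZVP and 22.7 kcal/mol at PBE0-D3(BJ)/def2-TZVP. The blind forecast of 23.0 kcal/mol for the barrier in free energy (low modes after Grimme, 1 atm) above the separated molecules at PBE0-D3(BJ)/def2-TZVP//B3LYP-D3(BJ)/def2-SVP in the gas phase came out 0.3 kcal/mol too high, which counts as a hit.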